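`F[C:2]1=[C:10](Cl)[O:9][C:3](=[O:7])[C:4]1=[O:6]`

Notes on this step, for later use. Two bonds have to break, O9-C3 and C3-C4, and as drawn none forms: `F[C:2]1=[C:10](Cl)[O:9][C:3](=[O:7])[C:4]1=[O:6]>>[O+:7]#[C-:3].F[C:2]([C:10](Cl)=[O:9])=[C:4]=[O:6]`.

The reactant is a five-membered ring of C2, C10, O9, C3 and C4, with fluorine on C2, chlorine on C10, and the carbonyl oxygens O7 on C3 and O6 on C4. Cut the two bonds and C3 leaves the ring with O7 still attached, as carbon monoxide, and C3-O7 rises to a triple bond. What stays behind is an open chain. O9 has only C10 left as a partner, so O9-C10 rises to a double bond, and C2-C10 drops to a single bond. C4 has lost its link to C3, and C4-C2 rises to a double bond. The chain therefore ends with O6 on C4 at one end, and with C10 carrying O9 and the chlorine on the other side of C2. As drawn, from left to right, this step is a loss of carbon monoxide from a furan-2,3-dione to an alpha-oxoketene.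

The saddle point and the minima on both sides were optimised at B3LYP-D3(BJ)/def2-SVP; every other level here is a single point on those geometries. Three questions are open. How high is this saddle point above the ring? How far does that number shift from level to level? And what energy separates the ring from the two separate products? For the bookkeeping: unless something else is named, an energy here is an electronic energy at B3LYP-D3(BJ)/def2-SVP in the gas phase and a barrier is counted from the reactant at its lowest located minimum.

Shifts now, barriers afterwards, one single point at a time. From B3LYP-D3(BJ)/def2-SVP to M06-2X/6-311+G(d,p)//B3LYP-D3(BJ)/def2-SVP the barrier, counted from the reactant at its lowest located minimum, moves by 0.4 kcal/mol: the two values count as about the same; both barriers are in electronic energy in the gas phase. Next, from B3LYP-D3(BJ)/def2-SVP to PBE0-D3(BJ)/def2-TZVP//B3LYP-D3(BJ)/def2-SVP the barrier, counted from the reactant at its lowest located minimum, rises by 4.8 kcal/mol; both barriers are in electronic energy in the gas phase. Then, from B3LYP-D3(BJ)/def2-SVP to ωB97X-D/def2-TZVP//B3LYP-D3(BJ)/def2-SVP the barrier, counted from the reactant at its lowest located minimum, rises by 2.1 kcal/mol; both barriers are in electronic energy in the gas phase.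

Now the barriers themselves, in the same order, opening with the level of the optimisation. In the calculation, the ring meets a barrier that comes to 21.7 kcal/mol above the reactant at its lowest located minimum, in electronic energy at B3LYP-D3(BJ)/def2-SVP in the gas phase. The first single point puts the step at a barrier that comes to 21.3 kcal/mol above the reactant at its lowest located minimum, in electronic energy at M06-2X/6-311+G(d,p)//B3LYP-D3(BJ)/def2-SVP in the gas phase. For the second I note a barrier that comes to 26.5 kcal/mol above the reactant at its lowest located minimum, in electronic energy at PBE0-D3(BJ)/def2-TZVP//B3LYP-D3(BJ)/def2-SVP in the gas phase. The third gives a barrier that comes to 23.8 kcal/mol above the reactant at its lowest located minimum, in electronic energy at ωB97X-D/def2-TZVP//B3LYP-D3(BJ)/def2-SVP in the gas phase.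

Then the two ends of the step: the ring on one side, carbon monoxide and the open chain on the other. Again in order, the step carries a 16.1 kcal/mol reaction energy between the separate, relaxed molecules of the two sides, in electronic energy at B3LYP-D3(BJ)/def2-SVP in the gas phase. Next comes a 9.7 kcal/mol reaction energy between the separate, relaxed molecules of the two sides, in electronic energy at M06-2X/6-311+G(d,p)//B3LYP-D3(BJ)/def2-SVP in the gas phase. After that stands a 21.0 kcal/mol reaction energy between the separate, relaxed molecules of the two sides, in electronic energy at PBE0-D3(BJ)/def2-TZVP//B3LYP-D3(BJ)/def2-SVP in the gas phase. The list closes with a 12.5 kcal/mol reaction energy between the separate, relaxed molecules of the two sides, in electronic energy at ωB97X-D/def2-TZVP//B3LYP-D3(BJ)/def2-SVP in the gas phase.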